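`CO[C:7]([O:6][CH2:1][C:4](C1CCC1)=[CH2:8])=[S:2]>>CO[C:7](=[O:6])[S:2][CH2:8][C:4](C1CCC1)=[CH2:1]`

`CO[C:7]([O:6][CH2:1][C:4](c1ccccc1)=[CH2:8])=[S:2]>>CO[C:7](=[O:6])[S:2][CH2:8][C:4](c1ccccc1)=[CH2:1]`

The pair shown is made of two reactions of a single class: from left to right as drawn, a [3,3] rearrangement of an O-allylic thiono compound to the S-allylic thiolo compound, drawn as one step each time.

Same in both the cyclobutyl member and the phenyl member: a methoxy group on C7, and the labelled chain S2, C7, O6, C1, C4, C8. On the left-hand side, C7 carries S2 as a double-bonded sulfur and O6 as a single-bonded oxygen; O6 is bonded to the methylene C1, C1 to C4, and C4 ends in the terminal methylene C8 through a double bond. On the right-hand side, C7 carries O6 as a double-bonded oxygen and S2 as a single-bonded sulfur; S2 is bonded to the methylene C8, C8 to C4, and C4 ends in the terminal methylene C1 through a double bond. New on the right-hand side is the S2-C8 bond; gone from it is the O6-C1 bond. C7-O6 rises to a double bond, S2-C7 drops to a single bond, C1-C4 rises to a double bond, and C4-C8 drops to a single bond. One group is changed between the members: a cyclobutyl ring in the cyclobutyl member, a phenyl ring in the phenyl member. That group is bonded to C4 on each side. C4 is an atom whose bonds change, and it stands next to C1 and C8, the carbons of the bonds that form and break.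

Which member has the lower, that is the more negative, reaction energy is said only for differences above 1.0 kcal/mol; the reaction energies compared come from the single level B3LYP-D3(BJ)/def2-SVP, for the gas phase; one definition serves both members: right-hand side less left-hand side, taken between the reactant and the product, each at its lowest located minimum; the structures of reactants and products were optimised once, at B3LYP-D3(BJ)/def2-SVP, and their harmonic frequencies come from that level too; the zero-point-corrected energy of a molecule is its electronic energy together with what its harmonic vibrations hold at absolute zero. For the reaction energy in electronic energy the calculation returns -17.7 kcal/mol for the cyclobutyl member and -15.0 kcal/mol for the phenyl member: a difference of 2.7 kcal/mol, and the cyclobutyl member lies lower. The cyclobutyl member has a reaction energy of -18.5 kcal/mol in the zero-point-corrected energy, the phenyl member one of -15.9 kcal/mol; the difference comes to 2.6 kcal/mol, and the lower value belongs to the cyclobutyl member. The difference, the phenyl member's reaction energy less the cyclobutyl member's, is itself a reaction energy: that of a formal exchange, the phenyl member's reaction run forwards and the cyclobutyl member's run backwards. From electronic energy to the zero-point-corrected energy, -0.8 kcal/mol is the shift of the cyclobutyl member's reaction energy and -0.9 kcal/mol that of the phenyl member's; that takes the difference from +2.7 kcal/mol to +2.6 kcal/mol: a change of 0.1 kcal/mol. Within the class (143 counted pairs from 121 reactions), the median sizes are 0.9 kcal/mol for the shift of a reaction energy and 0.1 kcal/mol for the change of a difference; in eight pairs out of ten the change stays at 0.2 kcal/mol or less; a lower member can be named in electronic energy in 64 pairs: in the zero-point-corrected energy the same member is lower in 60, the other in none, and the call is too close in 4; this pair is part of that count. Given a further pair from this class, no correction is applied: the difference in electronic energy is taken over in the zero-point-corrected energy, and eight times out of ten that misses by 0.2 kcal/mol or less; in 60 of the 64 ranked pairs the lower member stays the same; single reaction energies are shifted at least twice as much, 0.9 kcal/mol against 0.1 kcal/mol in the median; the 0.2 kcal/mol reflects how the differences scatter, not how accurate the harmonic treatment is. Carried over unchanged, this pair's difference would be off by 0.1 kcal/mol, within the 0.2 kcal/mol allowed; the ranking is the same both times: the cyclobutyl member lies lower in electronic energy and in the zero-point-corrected energy.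

How often such an estimate holds was counted on some computed cases of the class; for further cases it may hold less often.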